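`[N:1]1([CH2:3]CC(C[CH2:5]1)N(C)C)[C:4](=[O:2])[c:6]1oc(cc1)-c1ccc(Cl)cc1`
`c1[c:7]([C:11]([N:9]2[CH2:10][C@H]3[C@@H](CNc4nc(cs4)-c4ccccn4)[C@H]3[CH2:12]2)=[O:8])[cH:13]ccc1F`

Start with the rings. The first molecule is a piperidine whose ring nitrogen N1 carries the carbonyl C4, and C4 leads to C6 of a furan. That furan bears a para-chlorophenyl group at its far carbon, and a dimethylamino group sits on the piperidine opposite N1. Here it is, case A: `[N:1]1([CH2:3]CC(C[CH2:5]1)N(C)C)[C:4](=[O:2])[c:6]1oc(cc1)-c1ccc(Cl)cc1`.

The second molecule is a pyrrolidine fused to a cyclopropane. Its nitrogen N9 carries the carbonyl C11, and C11 leads to C7 of a benzene ring with a fluorine meta to C7. The free cyclopropane carbon holds a methylene, then an amine nitrogen, then a thiazole bearing a pyridine. Here it is, case B: `c1[c:7]([C:11]([N:9]2[CH2:10][C@H]3[C@@H](CNc4nc(cs4)-c4ccccn4)[C@H]3[CH2:12]2)=[O:8])[cH:13]ccc1F`.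

Each shows a rotation around the bond from carbon to nitrogen of a tertiary amide. In both drawings the carbonyl carbon holds an oxygen, a ring nitrogen and an aromatic ring, and the nitrogen has a ring methylene on each flank. OrbMol v2 (a neural network potential) produced energies and structures. At the moving part, C6 belongs to a furan with its ring oxygen alongside, while C7 belongs to a benzene ring. N1 sits in an unfused ring, and N9 in a fused one. The molecules differ in more than the groups next to the axis.

Take the piperidine first, where C3 and C5 are the methylene groups on N1. In the first minimum C3 of case A stands on the side of O2, and in the second minimum C5 does. C3 and C5 of case A are alike in the drawing, so any gap between the ends comes from the shape of the rest. C4-N1 of case A is 1.36 Å in the first minimum, 1.43 Å at the saddle and 1.36 Å in the second minimum. The group joined through C4-C6 of case A turns as well. The scale is gas-phase electronic energy, from the starting minimum. The turn takes a climb of 12.1 kcal/mol to the saddle point for case A. One starting conformer of each molecule was followed. The end of case A lies at 0.1 kcal/mol against the start, which counts as level. OrbMol v2 aims to copy ωB97M-V in def2-TZVPD.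

Now the fused amide, where C12 and C10 are the methylene groups on N9, each bonded onward to a cyclopropane carbon. In the first minimum C12 of case B stands on the side of O8, and in the second minimum C10 does. The torsion O8-C11-N9-C12 of case B is about -5° in the first minimum, 67° in the transition structure and about 170° in the second minimum. In the first minimum the torsion O8-C11-N9-C10 of case B is about -160°, at the saddle point -58°, in the second minimum about 5°. At the transition state C12 and C10 of case B straddle the carbonyl plane and lean toward O8. C11-N9 of case B moves from 1.36 Å through 1.43 Å in the transition structure to 1.35 Å. The sum of the three bond angles at N9 of case B reads about 335° in the transition structure, against 357° in the first minimum and 359° in the second minimum. The group joined through C11-C7 of case B turns as well. The twist about C11-C7 (zero when flat) of case B moves from about 55° through about 0° in the transition state to about 50°. In the first minimum C11-C7 of case B is 1.50 Å, at the saddle point 1.49 Å, in the second minimum 1.50 Å. The swing here costs a climb of 17.3 kcal/mol to the saddle point for case B. The step of case B ends 1.2 kcal/mol above its start, with a return barrier of case B of 16.1 kcal/mol.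

From case A to case B the barrier goes up by 5.2 kcal/mol. Keep both drawings side by side when you read that gap. Each molecule has a single computed saddle point here, and others may exist.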